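`Clc1cccc([N:1]=[N+:9]=[N-:5])c1.CN(C)[CH:6]=[CH2:7]`

Reading the drawing first: the azide's substituted nitrogen N1 carries a phenyl ring with chlorine in the meta position, N9 is the central nitrogen, and N5 is the bare terminal one. On the alkene, C6 carries the dimethylamino group and C7 is a plain methylene end. With those labels in place, the step is `Clc1cccc([N:1]=[N+:9]=[N-:5])c1.CN(C)[CH:6]=[CH2:7]>>CN(C)[C@H:6]1[N:1](c2cccc(Cl)c2)[N:9]=[N:5][CH2:7]1`. As drawn, from left to right, this step is a 1,3-dipolar cycloaddition of an azide to an alkene. Two bonds form, N1-C6 and N5-C7. C6-C7 drops to a single bond. N1-N9 drops to a single bond. The drawn product has a five-membered ring with a double bond between N9 and N5.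

How high should the climb be from structures alone? The forecaster reasoned that the dimethylamino group pushes electron density onto C7 and that the meta chlorine makes the azide a better acceptor. The forecaster pictured a polar saddle point with positive charge on C6 and negative charge on N1. That polar character should put the barrier below that of an unactivated alkene. It expected some cost at the substituted carbon C6 and from the lost conjugation of the amino group. For the overall energy change, the forecaster reasoned that two new sigma bonds come at the expense of one carbon-carbon pi bond and one nitrogen-nitrogen pi bond. It expected an exothermic step, with the lost conjugation taking back part of the gain.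

Time to fix a convention: here the level is ωB97M-V/def2-TZVP//B3LYP-D3(BJ)/def2-SVP in the gas phase, energies are told in electronic energy and a barrier is measured from the separated molecules, save where something else is named. For the bare saddle point, the calculation finds a 12.9 kcal/mol barrier in electronic energy above the separated molecules at ωB97M-V/def2-TZVP//B3LYP-D3(BJ)/def2-SVP in the gas phase. The blind forecast of 15.0 kcal/mol for the barrier in electronic energy above the separated molecules at ωB97M-V/def2-TZVP//B3LYP-D3(BJ)/def2-SVP in the gas phase turned out 2.1 kcal/mol too high.

That is only the first way of quoting this saddle point. Zero-point energy is the first thing to fold in, and the barrier then stands as a 14.0 kcal/mol barrier in electronic energy with zero-point energy above the separated molecules at ωB97M-V/def2-TZVP//B3LYP-D3(BJ)/def2-SVP in the gas phase. Enthalpy comes next, with a 13.7 kcal/mol barrier in enthalpy above the separated molecules at ωB97M-V/def2-TZVP//B3LYP-D3(BJ)/def2-SVP in the gas phase. The step to free energy brings a 26.3 kcal/mol barrier in free energy (harmonic, 1 atm) above the separated molecules at ωB97M-V/def2-TZVP//B3LYP-D3(BJ)/def2-SVP in the gas phase.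

The treatment of low modes after Grimme puts each vibration's entropy between that of a harmonic oscillator and that of a free rotor, closer to the rotor the softer the vibration, while zero-point energy and enthalpy stay harmonic. With that treatment the calculation has a 27.5 kcal/mol barrier in free energy (low modes after Grimme, 1 atm) above the separated molecules at ωB97M-V/def2-TZVP//B3LYP-D3(BJ)/def2-SVP in the gas phase. The standard state is the remaining choice, and the harmonic route then comes to a 24.4 kcal/mol barrier in free energy (harmonic, 1 M) above the separated molecules at ωB97M-V/def2-TZVP//B3LYP-D3(BJ)/def2-SVP in the gas phase. The Grimme route comes to a 25.6 kcal/mol barrier in free energy (low modes after Grimme, 1 M) above the separated molecules at ωB97M-V/def2-TZVP//B3LYP-D3(BJ)/def2-SVP in the gas phase.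

Where does the count start? A second starting point is open. From there the calculation has a 19.6 kcal/mol barrier in electronic energy above the complex of the two partners at ωB97M-V/def2-TZVP//B3LYP-D3(BJ)/def2-SVP in the gas phase. The same start in the Grimme treatment yields a 21.3 kcal/mol barrier in free energy (low modes after Grimme, 1 atm) above the complex of the two partners at ωB97M-V/def2-TZVP//B3LYP-D3(BJ)/def2-SVP in the gas phase.

Now the far end of the step. The path closes with a reaction energy of -21.7 kcal/mol in electronic energy between the minima at the two ends of the path at ωB97M-V/def2-TZVP//B3LYP-D3(BJ)/def2-SVP in the gas phase. The geometry level has a reaction energy of -15.4 kcal/mol in electronic energy between the minima at the two ends of the path at B3LYP-D3(BJ)/def2-SVP in the gas phase. The separate molecules show a reaction energy of -29.1 kcal/mol in electronic energy between the separate, relaxed molecules of the two sides at ωB97M-V/def2-TZVP//B3LYP-D3(BJ)/def2-SVP in the gas phase. The blind forecast of -26.0 kcal/mol for the reaction energy in electronic energy between the separate, relaxed molecules of the two sides at ωB97M-V/def2-TZVP//B3LYP-D3(BJ)/def2-SVP in the gas phase turned out 3.1 kcal/mol too high.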